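Question: which bonds have to be made and broken in `O=[C:2]=[CH:1]Cl.CC(Cl)=[C:8]=[O:9]>>C/C(Cl)=[C:8]1/[C@H:1](Cl)[C:2](=O)[O:9]1`, and what barrier does the calculation give for this step?

The step drawn here, read from left to right, is a [2+2] cycloaddition of two ketenes to a 4-alkylidene beta-lactone (the diketene type).

Answer: C1-C8 forms and C2-O9 forms, and these two new bonds join the two molecules. No bond breaks outright. C1-C2 drops to a single bond, and C8-O9 drops to a single bond.

Each molecule is a ketene, drawn as a chain of three atoms linked by two double bonds. In `O=[C:2]=[CH:1]Cl`, C2 is the central carbon, doubly bonded to C1 on one side and to an oxygen on the other, and C1 bears one hydrogen and one chlorine. In `CC(Cl)=[C:8]=[O:9]`, C8 is the central carbon, doubly bonded to O9 on one side and on the other to a carbon that bears a methyl group and a chlorine. The reacting atoms are C1 and C2 of the carbon-carbon double bond of one ketene, and C8 and O9 of the carbon-oxygen double bond of the other. The oxygen on C2 and the carbon bearing the methyl group are drawn with their double bonds intact on both sides of the arrow.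

What is new in `C/C(Cl)=[C:8]1\[O:9][C:2](=O)[C@H:1]1Cl` is a four-membered ring, running C1, C2, O9, C8. C1 now bears its hydrogen and chlorine as a ring carbon with a defined configuration, C2 is a ring carbonyl carbon, O9 is the ring oxygen, and C8 carries the exocyclic double bond, drawn with a defined geometry.

Gas phase, electronic energies, barriers from the separated molecules; the geometries come from B3LYP-D3(BJ)/def2-SVP.

From B3LYP-D3(BJ)/def2-SVP to B3LYP-D3(BJ)/def2-TZVP this step's barrier goes from 13.7 kcal/mol to 15.5 kcal/mol: by +1.8 kcal/mol.

Its class, 266 steps computed alike, has a median of +2.5 kcal/mol for that change, with eight of ten from +1.2 kcal/mol to +3.4 kcal/mol: this step lies inside that span.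

For a next step of this class computed alike: add the class's median to the barrier at B3LYP-D3(BJ)/def2-SVP and allow for 1.3 kcal/mol: so near the sum came to the barrier at B3LYP-D3(BJ)/def2-TZVP in eight of ten or more of these steps.

For this step too the sum came within the allowance: 16.2 kcal/mol, 0.7 kcal/mol from its barrier at B3LYP-D3(BJ)/def2-TZVP.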